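Which bonds have to be made and broken when the two molecules of `Cl[C:4]1=[CH:2][CH:3]=[CH:6]C1.N#C[C:1]#[CH:7]>>N#C[C:1]1=[CH:7][C@@H:6]2C[C@@:4]1(Cl)[CH:2]=[CH:3]2` become one, and what is each molecule on either side?

The step drawn here, read from left to right, is a Diels-Alder reaction with an alkyne as the dienophile.

Two bonds form, C4-C1 and C6-C7, and no bond breaks outright. C4-C2 and C3-C6 each drop to a single bond, C2-C3 rises to a double bond, and C1-C7 drops from a triple to a double bond. The diene is a chlorocyclopentadiene: a five-membered ring of C4, C2, C3, C6 and a methylene carbon that joins C6 to C4. The alkyne is cyanoacetylene, whose triple bond C1-C7 ends in a cyano group on C1 and a hydrogen on C7. At the ends of the diene, C4 carries the chlorine and C6 a hydrogen. C4-C1 links the carbon bearing the chlorine to the carbon bearing the cyano group, and C6-C7 links two carbons that each bear one hydrogen. The product is a single bicyclic molecule, a norbornadiene. C4 and C6 are its bridgeheads, linked by the methylene carbon, by the pair C2 and C3, and by the pair C1 and C7.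

The geometries come from B3LYP-D3(BJ)/def2-SVP and stay the same at both levels; a reaction energy is the difference between the separate, relaxed molecules of the two sides; electronic energies in the gas phase are used throughout. From M06-2X/def2-TZVP to ωB97M-V/def2-TZVP this step's reaction energy goes from -34.6 kcal/mol to -39.2 kcal/mol, a shift of -4.6 kcal/mol. In this class, with 121 steps counted, the shift has a median of -4.1 kcal/mol, eight of ten from -5.1 kcal/mol to -3.3 kcal/mol; among those counted, this step lies inside that span. Given a further step of the class, the reaction energy at ωB97M-V/def2-TZVP is estimated as the one at M06-2X/def2-TZVP less 4.1 kcal/mol, give or take 1.0 kcal/mol (how far the span above reaches from its median); such a margin covers the move from one level to the other and says nothing of the error left at the second. For this step the rule yields -34.6 kcal/mol less 4.1 kcal/mol, that is -38.7 kcal/mol; at ωB97M-V/def2-TZVP the calculation gives -39.2 kcal/mol; the difference, 0.5 kcal/mol, is inside the margin.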